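A: Read the two reactants as drawn. Both `Fc1c(F)c(F)c([C@@H:8]2[CH:5]=[CH:3][CH2:9][N:1]=[N:2]2)c(F)c1F` and `C[C@H:8]1[CH:5]=[CH:3][CH2:9][N:1]=[N:2]1` are six-membered rings, with the ring atoms running C8, C5, C3, C9, N1, N2. The one difference is the group on C8: pentafluorophenyl in one member, methyl in the other.

B: And what happens to C8 in the reaction?

A: The step is `Fc1c(F)c(F)c([C@@H:8]2[CH:5]=[CH:3][CH2:9][N:1]=[N:2]2)c(F)c1F>>Fc1c(F)c(F)c(/[CH:8]=[CH:5]\[CH:3]=[CH2:9])c(F)c1F.[N:1]#[N:2]`. C8-N2 breaks and C9-N1 breaks, dinitrogen leaves, and a diene remains. C8-C5 rises to a double bond, as does C3-C9, while C5-C3 drops to a single bond and N1-N2 rises to a triple bond. The varied group sits directly on an atom that loses a bond. C9, the other carbon losing its bond to nitrogen, carries two hydrogens.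

B: What would one expect of the group from the structures alone?

A: The forecaster pictured C8 as partly trigonal at the transition state. It reasoned that a group able to conjugate with the developing p orbital should help there. A methyl group would offer only weak help. An aryl ring should overlap with the forming double bond even with its fluorines in place. The forecaster judged that this conjugation would outweigh the twisting of the ring by the ortho fluorines. The forecaster concluded that the pentafluorophenyl member would have the lower barrier. It also judged how wide the gap would be.

B: Now the energies.

A: What follows is electronic energy at ωB97M-V/def2-TZVP on geometries from B3LYP-D3(BJ)/def2-SVP in the gas phase wherever nothing else is named, with each barrier counted from the reactant at its lowest located minimum. On the direction, the blind forecast that the pentafluorophenyl member would have the lower barrier holds: the barrier in electronic energy above the reactant at its lowest located minimum at ωB97M-V/def2-TZVP//B3LYP-D3(BJ)/def2-SVP in the gas phase for the pentafluorophenyl member, 14.3 kcal/mol, is lower than that for the methyl member, 15.7 kcal/mol. The blind forecast of 2.0 kcal/mol for the gap by which the pentafluorophenyl member would lie below the other, both barriers taken in electronic energy above the reactant at its lowest located minimum at ωB97M-V/def2-TZVP//B3LYP-D3(BJ)/def2-SVP in the gas phase, came out 0.6 kcal/mol too large, which counts as a hit. Set side by side, the barrier in electronic energy above the reactant at its lowest located minimum at ωB97M-V/def2-TZVP//B3LYP-D3(BJ)/def2-SVP in the gas phase of the pentafluorophenyl member lies 1.4 kcal/mol below that of the methyl member.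

B: And on the geometry's own level?

A: The barrier in electronic energy above the reactant at its lowest located minimum at B3LYP-D3(BJ)/def2-SVP in the gas phase for the pentafluorophenyl member, 9.6 kcal/mol, is lower than that for the methyl member, 11.9 kcal/mol.

B: Now the bonds one at a time. Take C8-N2, the bond at the carbon with the group.

A: By bond order is meant the Wiberg bond order in the IAO basis, by charge the IAO charge, at B3LYP-D3(BJ)/def2-SVP. The share of its change in bond order that C8-N2 has made at the transition state of the pentafluorophenyl member, 47%, is larger than that at the transition state of the methyl member, 40%.

B: And C9-N1, at the other end of the ring?

A: The share of its change in bond order that C9-N1 has made at the transition state of the pentafluorophenyl member, 28%, is smaller than that at the transition state of the methyl member, 42%.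

B: Where does each transition state lie on the path?

A: The transition state of the pentafluorophenyl member is early, and the transition state of the methyl member is central. At the transition state of the methyl member, C9-N1 and C8-N2 are about equally far along.

B: What charge sits on the two carbons losing their bonds to nitrogen?

A: The charge on C8 at the transition state of the pentafluorophenyl member, -0.12 e, is more negative than that at the transition state of the methyl member, -0.06 e, and the charge on C9 at the transition state of the methyl member, -0.22 e, is more negative than that at the transition state of the pentafluorophenyl member, -0.19 e.

B: And on the departing nitrogens?

A: The charge on N1 at the transition state of the pentafluorophenyl member, -0.03 e, is more positive than that at the transition state of the methyl member, -0.07 e, and the charge on N2 at the transition state of the methyl member, -0.07 e, and that at the transition state of the pentafluorophenyl member, -0.07 e, are about the same.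

B: Where does the step end?

A: The reaction energy in electronic energy between the separate, relaxed molecules of the two sides at ωB97M-V/def2-TZVP//B3LYP-D3(BJ)/def2-SVP in the gas phase for the pentafluorophenyl member, -40.1 kcal/mol, is lower than that for the methyl member, -37.3 kcal/mol.

B: Does the share of C9-N1 go along with the barrier here?

A: In this pair the lower barrier in electronic energy above the reactant at its lowest located minimum at ωB97M-V/def2-TZVP//B3LYP-D3(BJ)/def2-SVP in the gas phase goes with the smaller share of its change in bond order that C9-N1 has made at the transition state.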